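`Br/[CH:2]=[CH:7]/[CH:8]=[CH2:5].CN(C)C(=O)C[CH:4]=[O:1]`

The bromine stands on C2, one end of the diene `[CH2:5]=[CH:8]/[CH:7]=[CH:2]/Br`, and the other end, C5, is a bare methylene. The aldehyde partner brings C4 and O1, the carbon and the oxygen of its carbonyl. Drawn for the dimethylcarbamoyl member, the reaction is `Br/[CH:2]=[CH:7]/[CH:8]=[CH2:5].CN(C)C(=O)C[CH:4]=[O:1]>>CN(C)C(=O)C[C@@H:4]1[CH2:5][CH:8]=[CH:7][C@H:2](Br)[O:1]1`. C5-C4 forms and C2-O1 forms, so a six-membered ring closes through C4, C5, C8, C7, C2 and O1. C4-O1, C2-C7 and C5-C8 each drop to a single bond, and C8-C7 rises to a double bond.

What is changed from one reaction to the other? One group on the aldehyde. The aldehyde `CN(C)C(=O)C[CH:4]=[O:1]` carries a dimethylcarbamoyl group, and the aldehyde `[O:1]=[CH:4]Cc1cc(F)cc(F)c1` carries a 3,5-difluorophenyl group. In each, the group stands on the methylene bonded to C4, one carbon removed from a reacting atom. The diene is the same in both.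

What should this group do to the barrier? From the structures one would expect the acceptor strength of the aldehyde carbonyl to control it. The forecaster reasoned that anything pulling electron density from C4 and O1 would lower the barrier. It expected the dimethylcarbamoyl group to pull strongly through the methylene. It expected the pull of the two fluorines to be diluted by the ring and the methylene. The forecaster expected the dimethylcarbamoyl member to have the lower barrier, and it guessed a size for the gap. The setting, unless another is named: electronic energy, ωB97M-V/def2-TZVP//B3LYP-D3(BJ)/def2-SVP, the gas phase, with a barrier measured from the separated molecules. The blind forecast that the dimethylcarbamoyl member would have the lower barrier does not hold: the barrier in electronic energy above the separated molecules at ωB97M-V/def2-TZVP//B3LYP-D3(BJ)/def2-SVP in the gas phase for the dimethylcarbamoyl member, 23.9 kcal/mol, is higher than that for the 3,5-difluorophenyl member, 22.1 kcal/mol. As to the size of the gap, the blind forecast of 1.5 kcal/mol for the gap by which the dimethylcarbamoyl member would lie below the other, both barriers taken in electronic energy above the separated molecules at ωB97M-V/def2-TZVP//B3LYP-D3(BJ)/def2-SVP in the gas phase, came out 3.3 kcal/mol too large.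

What does the one change do to the barrier, then? The barrier in electronic energy above the separated molecules at ωB97M-V/def2-TZVP//B3LYP-D3(BJ)/def2-SVP in the gas phase of the 3,5-difluorophenyl member lies 1.8 kcal/mol below that of the dimethylcarbamoyl member.

What do the two transition states look like? Each is endo, with the reacting atoms in a ring of six. The group stands next to C4. The bond to ask about is therefore C5-C4, and then C2-O1. By bond order is meant the Wiberg bond order in the IAO basis, by charge the IAO charge, at B3LYP-D3(BJ)/def2-SVP. C5-C4 is further along than C2-O1 at the transition state of the dimethylcarbamoyl member, and at the transition state of the 3,5-difluorophenyl member, C5-C4 is further along than C2-O1. The transition state is early in both members. Set side by side, the two members are about the same in the share of its change in bond order that C5-C4 has made, the share of its change in bond order that C2-O1 has made, the charge on C5, the charge on C2, the charge on C4 and the charge on O1, all at the transition state.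

Where does the step end once the ring has closed? The dimethylcarbamoyl member shows a reaction energy for the dimethylcarbamoyl member of -33.5 kcal/mol in electronic energy between the separate, relaxed molecules of the two sides at ωB97M-V/def2-TZVP//B3LYP-D3(BJ)/def2-SVP in the gas phase. The 3,5-difluorophenyl member shows a reaction energy for the 3,5-difluorophenyl member of -32.5 kcal/mol in electronic energy between the separate, relaxed molecules of the two sides at ωB97M-V/def2-TZVP//B3LYP-D3(BJ)/def2-SVP in the gas phase.

And what do the barriers look like at the level that supplied the geometries? The barrier in electronic energy above the separated molecules at B3LYP-D3(BJ)/def2-SVP in the gas phase for the 3,5-difluorophenyl member, 15.8 kcal/mol, is lower than that for the dimethylcarbamoyl member, 18.8 kcal/mol.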